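Bonds to track in `C[C:4]#[CH:6].Clc1ccccc1[S:3][OH:8]>>C[C:4](=[CH2:6])[S@:3](c1ccccc1Cl)=[O:8]`: O8-H8 breaks, C4-S3 forms, C6-H8 forms. That drawing sends sulfur to C4, the triply bonded carbon that carries the methyl group, and H8 to the terminal carbon C6. The same two molecules, `C#CC` and `OSc1ccccc1Cl`, have a second way to go, drawn as `C[C:4]#[CH:6].Clc1ccccc1[S:3][OH:8]>>C/[CH:4]=[CH:6]/[S@:3](c1ccccc1Cl)=[O:8]`: O8-H8 breaks here too, while C6-S3 forms and C4-H8 forms. Each route forms two bonds and breaks one. The two drawings differ only in which carbon takes sulfur and which takes hydrogen.

Note to self on the names: the carbon with the methyl group counts as the more substituted carbon, the terminal one as the less substituted carbon. In these notes I call the routes the C4 route and the C6 route, after the carbon that takes sulfur. The C4 route ends in `[CH2:6]=[C:4](C)[S@@:3](=[O:8])c1ccccc1Cl`, the C6 route in `C/[CH:4]=[CH:6]/[S@@:3](=[O:8])c1ccccc1Cl`. On either route C4-C6 is drawn triple at the start and double at the end, and S3-O8 goes from single to double. S3 keeps O8 and the chlorine-bearing ring throughout, and the methyl group stays on C4.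

Still open: how far have the new bonds come at each transition state? How high is each barrier? Where does charge sit on the two carbons at each saddle point?

Convention for everything on bonds and atoms: bond orders are Wiberg bond orders in the IAO basis and charges are IAO charges, at B3LYP-D3(BJ)/def2-SVP.

Take the C4 route. C6-H8 stands at 43% of its change in bond order at the transition state of the sulfur at more substituted carbon path, and C4-S3 stands at 38% of its change in bond order. What about the bond that breaks? At the transition state of the sulfur at more substituted carbon path, O8-H8 and C6-H8 are about equally far along.

Now the C6 route, with the same questions. C4-H8 stands at 40% of its change in bond order at the transition state of the sulfur at less substituted carbon path, and C6-S3 stands at 42% of its change in bond order. For the breaking bond here, at the transition state of the sulfur at less substituted carbon path, O8-H8 and C4-H8 are about equally far along.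

Next, the heights of the two saddle points, with the convention written down once: unless something else is named, an energy here is an electronic energy at ωB97M-V/def2-TZVP on geometries from B3LYP-D3(BJ)/def2-SVP in the gas phase and a barrier is counted from the separated molecules. From the sulfur at less substituted carbon path to the sulfur at more substituted carbon path the barrier in electronic energy above the separated molecules at ωB97M-V/def2-TZVP//B3LYP-D3(BJ)/def2-SVP in the gas phase goes down by 3.4 kcal/mol, from 16.7 kcal/mol to 13.3 kcal/mol. As the verdict on the two routes, the sulfur at more substituted carbon path is favoured over the sulfur at less substituted carbon path, of the paths computed.

How do the two ends of the fork compare in reaction energy? The reaction energy in electronic energy between the separate, relaxed molecules of the two sides at ωB97M-V/def2-TZVP//B3LYP-D3(BJ)/def2-SVP in the gas phase on the sulfur at less substituted carbon path, -27.7 kcal/mol, and that on the sulfur at more substituted carbon path, -28.1 kcal/mol, are about the same.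

Where do the two transition states differ? Start with what they share. For the hydrogen and the atom it leaves, the two paths are about the same in the share of its change in bond order that O8-H8 has made, the charge on O8 and the charge on H8, all at the transition state. As for position along the reaction path, the transition state is central in both paths.

That leaves the carbons and sulfur. The C4 route shows a charge of -0.35 e on C6 at the transition state of the sulfur at more substituted carbon path and a charge of 0.03 e on C4. The C6 route shows a charge of -0.20 e on C6 at the transition state of the sulfur at less substituted carbon path and a charge of -0.15 e on C4. On sulfur, the charge on S3 at the transition state of the sulfur at more substituted carbon path, 0.63 e, is more negative than that at the transition state of the sulfur at less substituted carbon path, 0.67 e.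

For the notes, the other pair of barriers: the barrier in electronic energy above the separated molecules at B3LYP-D3(BJ)/def2-SVP in the gas phase on the sulfur at less substituted carbon path, 10.9 kcal/mol, is higher than that on the sulfur at more substituted carbon path, 6.5 kcal/mol.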